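`C/[C:8]([N:9]=[N+:1]=[N-:3])=[N:6]\c1ccc(C2CC2)cc1`

Notes to self on one ring closure, working outward from the drawing.

C8 carries a methyl group and is double-bonded to N6. N6 carries the aryl ring, a phenyl ring with a cyclopropyl group para to the nitrogen. The third substituent on C8 is the azide group, attached through N9, and it runs on to N1, which bears the formal plus charge, and N3, which bears the formal minus charge. The methyl group and the aryl ring are drawn on the same side of the N6-C8 double bond, so the azide group stands across that bond from the aryl ring.

The reaction as drawn: `C/[C:8]([N:9]=[N+:1]=[N-:3])=[N:6]\c1ccc(C2CC2)cc1>>C[c:8]1[n:9][n:1][n:3][n:6]1-c1ccc(C2CC2)cc1`.

Read the left side as an open chain of five atoms, N6, C8, N9, N1, N3, with a nitrogen at each end. On the right side the two ends are bonded to each other. The product ring has five members, one carbon and four nitrogens: a tetrazole. N6 goes from two neighbours to three: C8, the aryl ring and now N3. N3 goes from one neighbour to two, N1 and N6.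

So the bookkeeping is short: N6-N3 forms, and no bond breaks. The formal charges of the azide group are gone on the product side. The methyl group stays on C8, the aryl ring stays on N6, and the cyclopropyl group plays no part in the bond changes.

What does this one closure cost?

Energies are electronic, at B3LYP-D3(BJ)/def2-SVP; the barrier is counted from the minimum at the reactant end of the path; each number in a solvent rests on single points at the gas-phase geometries and is set against the gas phase; 0.5 kcal/mol or less counts as about the same.

For the closure of N6-N3, the calculation finds a barrier of 13.8 kcal/mol in the gas phase.

Acetonitrile lowers the barrier by 0.6 kcal/mol in the conductor-like model and lowers it by 1.2 kcal/mol in SMD.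

Toluene lowers the barrier by 0.3 kcal/mol in the conductor-like model and lowers it by 0.9 kcal/mol in SMD: the first counts as about the same as in the gas phase.

Acetonitrile and toluene leave the barrier about where the other does, 0.3 kcal/mol apart, both in the conductor-like model.

Charges are IAO charges.

The labelled atoms are C8 with its methyl group, N6 with its aryl ring and the azide nitrogens N9, N1 and N3, and at them N6-N3 forms, C8-N9 gains double-bond character, and N6-C8, N9-N1 and N1-N3 lose bond order.

The labelled atoms bear 0.25 e less charge, whatever its sign, at the transition state than at the reactant end of the path.

Take 100 steps computed alike whose labelled atoms bear over 0.10 e less charge, signs aside, at the transition state: acetonitrile in the conductor-like model lowers the barrier in 31 of them, leaves it about the same in 35 and raises it in 34; this step is among the 31 with the lower barrier; in SMD acetonitrile lowers this step's barrier.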